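In this drawing a propyl chain and a cyclopropyl ring flank the carbonyl carbon of one molecule, and a boron sits directly on a nitrogen in the other: `[BH3-:7][NH3+:1].CCC[C:8](C1CC1)=[O:2]>>[BH2:7][NH2:1].CCC[C@@H:8](C1CC1)[OH:2]`.

As drawn, from left to right, this step is a transfer of two hydrogens from an amine borane to a carbonyl group.

The left side holds two molecules. One is the amine borane, with boron B7 bonded to nitrogen N1. B7 carries three hydrogens, H7 among them, and a formal minus charge; N1 carries three hydrogens, H1 among them, and a formal plus charge. The other is cyclopropyl propyl ketone, whose carbonyl carbon C8 is double-bonded to oxygen O2.

The right side also holds two molecules. One is the aminoborane, with two hydrogens on B7, two on N1 and no formal charge on either atom. The other is the alcohol, where O2 bears the former H1 and C8 bears the former H7. H1 passes from N1 to O2, and H7 passes from B7 to C8. The new bonds are H1-O2 and H7-C8; H1-N1 and B7-H7 are lost. C8-O2 drops to a single bond. C8 now carries four different groups, the former H7, the oxygen O2, the propyl chain and the cyclopropyl ring, and the product is drawn with one configuration at that carbon.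

Each reaction energy is taken between the separate, relaxed molecules of the two sides; electronic energies in the gas phase are used throughout; both levels are run on one set of geometries, from B3LYP-D3(BJ)/def2-SVP.

This step's reaction energy reads -19.0 kcal/mol at M06-2X/def2-TZVP and -17.1 kcal/mol at ωB97M-V/def2-TZVP; that is a shift of +1.9 kcal/mol.

Within the class, over 296 counted steps, the median shift is +2.3 kcal/mol and eight of ten fall between +2.0 kcal/mol and +2.7 kcal/mol; this step is among those counted and lies under that span.

For a further step of this class, the estimate of the reaction energy at ωB97M-V/def2-TZVP is the value at M06-2X/def2-TZVP plus 2.3 kcal/mol, with a margin of 0.4 kcal/mol, as far as that span reaches from the median; such a margin covers the move from one level to the other and says nothing of the error left at the second.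

For this step the rule yields -19.0 kcal/mol plus 2.3 kcal/mol, that is -16.7 kcal/mol, where ωB97M-V/def2-TZVP gives -17.1 kcal/mol, 0.4 kcal/mol away, inside the margin; since the margin is the span's longer side, a step beyond the end nearer the median can still lie inside it.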